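Question: from the structures alone, how high is the barrier for the fragmentation `C[C@H:5](O)[C:4](=[O:7])[NH:3]O>>C[CH2:5]O.O[N:3]=[C:4]=[O:7]`, what does its transition state look like, and how does the calculation answer?

The forecaster thought at once of a small ring. The drawn structures say this much. In the reactant `C[C@H:5](O)[C:4](=[O:7])[NH:3]O`, H3 is bonded to N3, N3 is bonded to C4, and C4 is bonded to C5. In the products, the former H3 stands on C5 in `C[CH2:5]O`, and N3, C4 and O7 make up the chain of `O[N:3]=[C:4]=[O:7]`. Between the two pictures C5-H3 forms, N3-H3 breaks and C5-C4 breaks, while N3-C4 rises to a double bond. The reacting atoms H3, N3, C4 and C5 form a ring of four atoms at the transition state.

The forecaster reasoned that a shift of hydrogen within so small a ring, tied to the cleavage of a carbon-carbon bond, would be costly. It reasoned that the hydrogen would have to move between two atoms that are poorly aligned. It thought that the carbon-carbon bond should be almost gone before the carbonyl carbon could become linear. The forecaster expected the hydroxyl and methyl groups on C5 to steady that carbon somewhat. It expected the hydroxyl group on N3 to make the hydrogen on nitrogen easier to give up and to support the new double bond. The forecaster judged that these helps would trim the cost and would leave a high barrier standing.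

On the geometry, the forecaster pictured the hydrogen between its two partners. It expected the hydrogen to be closer to nitrogen than to carbon, because it thought the bond to nitrogen the stiffer one in the reactant. The forecaster reasoned that bond breaking would be advanced while the hydrogen transfer would be about in the middle, so it expected a central transition state.

Now the calculation, geometry before energy. The saddle point has C5-H3 at 1.40 Å and N3-H3 at 1.29 Å and C5-C4 at 2.04 Å at the transition state. A word on the measures that come next: bond orders are Wiberg bond orders in the IAO basis and charges are IAO charges, at B3LYP-D3(BJ)/def2-SVP on the data set's geometries. The calculation gives a C5-H3 bond order of 0.33 at the transition state, an N3-H3 bond order of 0.40 and a C5-C4 bond order of 0.38. On the two bonds that break: the bond order of N3-H3 at the transition state, 0.40, and that of C5-C4, 0.38, are about the same. The two bonds of the emerging chain show an N3-C4 bond order of 1.53 at the transition state and a C4-O7 bond order of 1.84. On how far each bond has come: C5-H3 stands at 34% of its change in bond order, N3-H3 stands at 55% of its change in bond order, and C5-C4 stands at 59% of its change in bond order. For the three as a group, the three forming and breaking bonds have made 50% of their change in bond order on average. The charges in the ring come out as 0.27 e on H3, -0.25 e on N3 and -0.05 e on C5.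

The question of height needs a convention: what follows is electronic energy at B3LYP-D3/TZVP in the gas phase wherever nothing else is named, with each barrier counted from the reactant as the data set optimised it on its own. The energies are the RGD1 data set's own, at B3LYP-D3/TZVP; the set assigned the saddle point to this reaction with a trained classifier and reports no path followed from it at a DFT level; bond orders and charges are ours, at B3LYP-D3(BJ)/def2-SVP on the data set's geometries. For the fragmentation the calculation gives a barrier of 82.9 kcal/mol in electronic energy at B3LYP-D3/TZVP in the gas phase (above the reactant as the data set optimised it on its own). Between the two sides it gives a reaction energy of 29.0 kcal/mol in electronic energy at B3LYP-D3/TZVP in the gas phase (between the molecules of the two sides, each as the data set optimised it on its own). For the way back, from the alcohol and the cumulene, it gives a reverse barrier of 53.8 kcal/mol in electronic energy at B3LYP-D3/TZVP in the gas phase (above the separate products, each as the data set optimised it on its own).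

The verdicts follow, item by item. On the height: the blind forecast of 62.0 kcal/mol for the barrier in electronic energy at B3LYP-D3/TZVP in the gas phase (above the reactant as the data set optimised it on its own) came out 20.9 kcal/mol too low. On the bond to carbon: the blind forecast of 1.55 Å for C5-H3 at the transition state came out 0.15 Å too long, which counts as a hit. On the bond to nitrogen: the forecast of 1.30 Å for N3-H3 came out 0.01 Å too long, which counts as a hit. On the look of the saddle point: the blind forecast that the transition state would be central holds: this is a central transition state.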